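Which groups sit on the reacting atoms of `C[C:4](C(N)[CH2:5][OH:8])=[O:3]>>C[CH:4](C(N)[CH:5]=[O:8])[OH:3]`? The reactant is an amino ketone with a primary alcohol at the end of its chain. C4 is the ketone carbon: it is double-bonded to O3 and carries a methyl group. C5 is the alcohol carbon: it carries the hydroxyl group of O8 and H8, together with H5 and one further hydrogen. A single carbon joins C4 to C5, and that carbon bears an amino group and one hydrogen.

What changes in this step is this: a carbon-hydrogen bond forms, a hydrogen-oxygen bond forms, a carbon-hydrogen bond breaks, a hydrogen-oxygen bond breaks, a carbon-oxygen single bond becomes a double bond and a carbon-oxygen double bond becomes a single bond; the class of this step holds steps that start from one molecule, taken from two public data sets and computed anew, that share one pattern of such changes with it. For the class it counts which bonds change and which of them share an atom, nothing else in the molecule; no member has more than 10 non-hydrogen atoms.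

Which atoms exchange partners? C5-H5 breaks and C4-H5 forms, which carries H5 from C5 to C4 across the amino-bearing carbon. O8-H8 breaks and O3-H8 forms, which carries H8 from O8 to O3. C5-O8 rises to a double bond, and C4-O3 drops to a single bond. At the saddle point the reacting atoms C4, O3, H8, O8, C5 and H5 form a ring of six atoms.

What is new in the product `C[CH:4]([OH:3])C(N)[CH:5]=[O:8]`? C5 is now an aldehyde carbon, double-bonded to O8 and bearing one hydrogen. C4 now bears the former H5 and a hydroxyl group made up of O3 and the former H8, which makes it a secondary alcohol carbon.

Both barriers are electronic energies in the gas phase, counted from the minimum at the reactant end of the path, on geometries from B3LYP-D3(BJ)/def2-SVP.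

This step's barrier reads 55.6 kcal/mol at M06-2X/def2-TZVP and 55.5 kcal/mol at ωB97M-V/def2-TZVP, a move by -0.1 kcal/mol. That move has a median of -0.9 kcal/mol in its class (80 steps computed alike) and runs from -1.5 kcal/mol to -0.3 kcal/mol in eight of ten: this step lies over the upper end of that span. For a next step computed alike expect the barrier at ωB97M-V/def2-TZVP within 0.6 kcal/mol of its barrier at M06-2X/def2-TZVP plus the class's median: the sum lay that near in eight of ten or more of the steps counted. Taken as it is, this step's barrier at M06-2X/def2-TZVP misses the one at ωB97M-V/def2-TZVP by 0.1 kcal/mol; with the median added it reads 54.7 kcal/mol and misses by 0.8 kcal/mol: outside the allowance; on this step the median added makes the miss larger, not smaller. The 80 steps counted include this step.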